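Student: How high is the barrier for this ring closure, how long are the forming bonds at the transition state, and how far can a forecast from the drawing alone get?

Tutor: Let us begin with what the forecaster had in front of it. It saw the structures, the bonds that change, the level, the medium and what was asked, and it saw no number from the calculation. The step as drawn runs `c1coc([C:4](/[CH:9]=[CH:2]/CCC[CH:7]=[CH2:5])=[CH2:3])c1>>c1coc([C:4]2=[CH:9][C@@H:2]3CCC[C@H:7]3[CH2:5][CH2:3]2)c1`.

The step drawn here, read from left to right, is an intramolecular Diels-Alder reaction.

Let us read the structures slowly. In the open chain, C3 and C4 share one double bond and C9 and C2 share the other. C4 also bears the furyl group. From C2 a chain of three methylene groups runs to C7, and C7 has a double bond to the terminal carbon C5. Two bonds form, C2-C7 and C3-C5. C9-C4 rises to a double bond, while C4-C3, C2-C9 and C7-C5 each drop to a single bond. The product has a five-membered ring fused to a six-membered ring, and the furyl group stands on the double bond of the six-membered ring. The path at issue has a trans ring fusion at the saddle point.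

Now for the forecaster's reasoning. The forecaster judged the alkene to be unactivated, and it expected no strong electronic driving force. It expected the tether to lower the barrier somewhat, and the trans ring fusion to raise it a little. The forecaster weighed these and guessed a figure for the barrier. The forecaster reasoned that the short tether would pull C7 close to C2, and it expected C2-C7 to be the shorter forming bond. It expected C3-C5 to be the longer one. The forecaster pictured the transition state as central, and it expected nothing about the furyl group to shift that position.

Now we can turn to the calculation. What follows is enthalpy at ωB97M-V/def2-TZVP on geometries from B3LYP-D3(BJ)/def2-SVP in the gas phase wherever nothing else is named, with each barrier counted from the minimum at the reactant end of the path. The saddle point on this path carries a single imaginary frequency of 478i cm-1. The path has a single stage. For the height of that saddle point, the calculation gives a barrier in enthalpy above the minimum at the reactant end of the path at ωB97M-V/def2-TZVP//B3LYP-D3(BJ)/def2-SVP in the gas phase that comes to 22.9 kcal/mol. The blind forecast of 27.0 kcal/mol for the barrier in enthalpy above the minimum at the reactant end of the path at ωB97M-V/def2-TZVP//B3LYP-D3(BJ)/def2-SVP in the gas phase was 4.1 kcal/mol too high. Past the saddle point stands the product, with a reaction energy of -39.0 kcal/mol in enthalpy between the minima at the two ends of the path at ωB97M-V/def2-TZVP//B3LYP-D3(BJ)/def2-SVP in the gas phase.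

Next, look at the geometry of the saddle point itself. The optimised structure has C2-C7 measuring 2.28 Å at the transition state. The forecast of 2.15 Å for C2-C7 was 0.13 Å too short, which counts as a hit. The other forming bond has C3-C5 measuring 2.22 Å. The forecast of 2.35 Å for C3-C5 was 0.13 Å too long, which counts as a hit. Set side by side, C3-C5 at the transition state, 2.22 Å, is shorter than C2-C7, 2.28 Å. The forecaster's guess that C2-C7 would be the shorter forming bond does not hold. For scale, the finished bicycle has C2-C7 measuring 1.53 Å at the product end of the path and C3-C5 measuring 1.54 Å. Returning to the imaginary mode, of the stretching of the two forming bonds in the imaginary mode, C2-C7 makes up 40%, and of the stretching of the two forming bonds in the imaginary mode, C3-C5 makes up 60%.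

Lengths are one measure, and electrons give us another. Bond orders are Wiberg bond orders in the IAO basis and charges are IAO charges, at B3LYP-D3(BJ)/def2-SVP. So how far along is the saddle point? The forming bonds carry a C2-C7 bond order of 0.30 at the transition state and a C3-C5 bond order of 0.39. Within the diene, the computed structure has a C9-C4 bond order of 1.29, a C2-C9 bond order of 1.53 and a C4-C3 bond order of 1.44. The alkene carbons show a C7-C5 bond order of 1.53. Expressed as progress, C2-C7 has made 31% of its change in bond order, and C3-C5 has made 39% of its change in bond order. On average the two forming bonds stand at 35% of their change in bond order. The blind forecast that the transition state would be central does not hold: this is an early transition state.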